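The question is what barriers the four ways of joining `CC(=O)[N-:2][N+:3](C)=[CH2:6]` and `C/[CH:8]=[CH:9]\C=O` have, and what goes along with those barriers.

Two bonds have to be made, one from C6 and one from N2, each to a carbon of the alkene. Nothing is broken outright: C6-N3 drops to a single bond, and C8-C9 drops to a single bond. As drawn, N3 carries the positive formal charge and N2 the negative one; N2 bears the acetyl group, N3 a methyl group, and C6 is a methylene end. The alkene has a methyl group on C8 and a formyl group on C9, cis across the double bond.

That leaves a choice of partners. Pairing C6 with C8 and N2 with C9 gives `CC(=O)[N-:2][N+:3](C)=[CH2:6].C/[CH:8]=[CH:9]\C=O>>CC(=O)[N:2]1[N:3](C)[CH2:6][C@@H:8](C)[C@H:9]1C=O`, with the new bonds C6-C8 and N2-C9 and the formyl-bearing carbon at nitrogen. Pairing C6 with C9 and N2 with C8 gives `CC(=O)[N-:2][N+:3](C)=[CH2:6].C/[CH:8]=[CH:9]\C=O>>CC(=O)[N:2]1[N:3](C)[CH2:6][C@H:9](C=O)[C@@H:8]1C`, with the new bonds C6-C9 and N2-C8 and the formyl-bearing carbon at carbon. Each product holds a five-membered ring with two neighbouring nitrogens. Each pairing comes as an exo and as an endo path, named by the formyl group, and all four paths start from the same two molecules.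

Three things are open. How far has each new bond come at each transition state? What barrier does each path have, and do the pairing and the exo or endo form separate them? And what do the reaction energies do alongside the barriers?

Start with the state of the new bonds at each transition state; bond orders are Wiberg bond orders in the IAO basis, at B3LYP-D3(BJ)/def2-SVP. Along the exo formyl-bearing carbon at nitrogen path, C6-C8 stands at 44% of its change in bond order at the transition state of the exo formyl-bearing carbon at nitrogen path, and N2-C9 stands at 20% of its change in bond order. The endo formyl-bearing carbon at nitrogen path makes the same two bonds: C6-C8 stands at 45% of its change in bond order at the transition state of the endo formyl-bearing carbon at nitrogen path, and N2-C9 stands at 20% of its change in bond order. The other pairing has its own two bonds. On the exo formyl-bearing carbon at carbon path, C6-C9 stands at 25% of its change in bond order at the transition state of the exo formyl-bearing carbon at carbon path, and N2-C8 stands at 35% of its change in bond order. On the endo formyl-bearing carbon at carbon path, C6-C9 stands at 25% of its change in bond order at the transition state of the endo formyl-bearing carbon at carbon path, and N2-C8 stands at 41% of its change in bond order.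

With the four saddle points in view, the energies come next. Unless the sentence names something else, read every energy as electronic energy at ωB97M-V/def2-TZVP on geometries from B3LYP-D3(BJ)/def2-SVP in the gas phase and every barrier as measured from the separated molecules. The calculation places the four paths in rising order of the barrier in electronic energy above the separated molecules at ωB97M-V/def2-TZVP//B3LYP-D3(BJ)/def2-SVP in the gas phase: the exo formyl-bearing carbon at carbon path, 5.9 kcal/mol, and the endo formyl-bearing carbon at carbon path, 6.0 kcal/mol, about the same; the endo formyl-bearing carbon at nitrogen path, 9.6 kcal/mol, and the exo formyl-bearing carbon at nitrogen path, 10.6 kcal/mol, about the same. Within the C6-C9 pairing, the barrier in electronic energy above the separated molecules at ωB97M-V/def2-TZVP//B3LYP-D3(BJ)/def2-SVP in the gas phase of the endo formyl-bearing carbon at carbon path and that of the exo formyl-bearing carbon at carbon path lie 0.1 kcal/mol apart, which counts as about the same. On the choice between these two, the exo formyl-bearing carbon at carbon path and the endo formyl-bearing carbon at carbon path lie too close to name a winner. Across the two pairings, the barrier in electronic energy above the separated molecules at ωB97M-V/def2-TZVP//B3LYP-D3(BJ)/def2-SVP in the gas phase of the exo formyl-bearing carbon at carbon path lies 3.7 kcal/mol below that of the endo formyl-bearing carbon at nitrogen path, and the barrier in electronic energy above the separated molecules at ωB97M-V/def2-TZVP//B3LYP-D3(BJ)/def2-SVP in the gas phase of the exo formyl-bearing carbon at carbon path lies 4.7 kcal/mol below that of the exo formyl-bearing carbon at nitrogen path. The series as a whole shows a range of 4.7 kcal/mol between the lowest and the highest value of the barrier in electronic energy above the separated molecules at ωB97M-V/def2-TZVP//B3LYP-D3(BJ)/def2-SVP in the gas phase in the series.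

What sets the transition states apart? How evenly do the two new bonds form at each of them? In rising order of the synchronicity at the transition state: the endo formyl-bearing carbon at nitrogen path, 0.61, and the exo formyl-bearing carbon at nitrogen path, 0.64, about the same; the endo formyl-bearing carbon at carbon path, 0.75; the exo formyl-bearing carbon at carbon path, 0.83. Within the C6-C8 pairing, which new bond has come further? At the transition state of the exo formyl-bearing carbon at nitrogen path, N2-C9 is less advanced than C6-C8, and C6-C8 is further along than N2-C9 at the transition state of the endo formyl-bearing carbon at nitrogen path. Where on the path do the saddle points stand? The transition state is early in all four paths. For the paths with the formyl-bearing carbon at nitrogen, on average the two forming bonds stand at 32% of their change in bond order at the transition state of the exo formyl-bearing carbon at nitrogen path, and on average the two forming bonds stand at 33% of their change in bond order at the transition state of the endo formyl-bearing carbon at nitrogen path. For the paths with the formyl-bearing carbon at carbon, on average the two forming bonds stand at 30% of their change in bond order at the transition state of the exo formyl-bearing carbon at carbon path, and on average the two forming bonds stand at 33% of their change in bond order at the transition state of the endo formyl-bearing carbon at carbon path.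

Now the products. The two pairings give different rings: in one, the carbon bearing the formyl group is bonded to N2, and in the other to C6. Turning to the energies of the two sides, in rising order of the reaction energy in electronic energy between the separate, relaxed molecules of the two sides at ωB97M-V/def2-TZVP//B3LYP-D3(BJ)/def2-SVP in the gas phase: the endo formyl-bearing carbon at carbon path, -48.0 kcal/mol, and the exo formyl-bearing carbon at carbon path, -48.0 kcal/mol, about the same; the endo formyl-bearing carbon at nitrogen path, -46.8 kcal/mol, and the exo formyl-bearing carbon at nitrogen path, -46.8 kcal/mol, about the same. Does the reaction energy go along with the barrier here?

Among the four paths, in every pair that differs in both, the lower barrier in electronic energy above the separated molecules at ωB97M-V/def2-TZVP//B3LYP-D3(BJ)/def2-SVP in the gas phase goes with the lower reaction energy between the separate, relaxed molecules of the two sides.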